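In the reactant `N#C[C:6]1=[C:3](c2cccc(F)c2)[C@H:4]2O[C@@H:7]1[CH:5]=[CH:9]2`, the cyano group stands on C6 and the fluorophenyl group on C3, and these two carbons are joined by a ring double bond. C3 is bonded to the bridgehead C4, and C6 to the bridgehead C7. Both bridgeheads carry one hydrogen and share the bridging oxygen. The second bridge, C5 and C9, is a plain two-carbon unit with one hydrogen on each carbon, and neither substituent stands on it. The step as drawn is `N#C[C:6]1=[C:3](c2cccc(F)c2)[C@H:4]2O[C@@H:7]1[CH:5]=[CH:9]2>>N#C[c:6]1[c:3](-c2cccc(F)c2)[cH:4]o[cH:7]1.[CH:9]#[CH:5]`. The bonds C4-C9 and C7-C5 break. Atoms C5 and C9 leave as `C#C`, and the ring holding C3, C4, C6, C7 and the oxygen remains as `N#Cc1cocc1-c1cccc(F)c1`. As drawn, from left to right, this step is a retro-Diels-Alder loss of an alkyne from a 7-oxanorbornadiene to a furan.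

The forecaster reasoned that forming the furan ring should make this fragmentation easier than a cyclohexene fragmentation. It reasoned that the climb should still cost energy, since two carbon-carbon bonds would have to stretch and acetylene would be a poor leaving fragment. The forecaster expected the cyano and aryl groups to add stabilisation through conjugation with the new ring. It argued that this gain and that of the furan ring should roughly balance the cost of forming acetylene. It concluded that the step should run downhill.

Throughout, barriers are counted from the reactant at its lowest located minimum; unless something else is named they are given in electronic energy, in the gas phase, at ωB97M-V/def2-TZVP//B3LYP-D3(BJ)/def2-SVP. The climb to the saddle point comes out as a barrier in electronic energy above the reactant at its lowest located minimum at ωB97M-V/def2-TZVP//B3LYP-D3(BJ)/def2-SVP in the gas phase that comes to 43.2 kcal/mol. The blind forecast of 34.0 kcal/mol for the barrier in electronic energy above the reactant at its lowest located minimum at ωB97M-V/def2-TZVP//B3LYP-D3(BJ)/def2-SVP in the gas phase was 9.2 kcal/mol too low.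

The same structures can be evaluated at other levels. With the saddle point and the minima on both sides kept as optimised at B3LYP-D3(BJ)/def2-SVP, the barrier in electronic energy above the reactant at its lowest located minimum in the gas phase comes to 39.6 kcal/mol at B3LYP-D3(BJ)/def2-SVP, 41.6 kcal/mol at B3LYP-D3(BJ)/6-31G(d), 44.1 kcal/mol at PBE0-D3(BJ)/def2-TZVP and 43.2 kcal/mol at ωB97M-V/def2-TZVP. Each of two levels can be set against the level of the geometries. Set against B3LYP-D3(BJ)/def2-SVP, B3LYP-D3(BJ)/6-31G(d)//B3LYP-D3(BJ)/def2-SVP raises the barrier, counted from the reactant at its lowest located minimum, by 2.0 kcal/mol, both in electronic energy in the gas phase. Set against B3LYP-D3(BJ)/def2-SVP, PBE0-D3(BJ)/def2-TZVP//B3LYP-D3(BJ)/def2-SVP raises the barrier, counted from the reactant at its lowest located minimum, by 4.5 kcal/mol, both in electronic energy in the gas phase.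

Continuum solvent enters last, with two models for each of two solvents. Going from the gas phase to a conductor-like polarizable continuum model of acetonitrile at B3LYP-D3(BJ)/def2-SVP, in electronic energy, moves the barrier, counted from the reactant at its lowest located minimum, by 0.1 kcal/mol, which counts as about the same. Going from the gas phase to the SMD (solvation model based on density) continuum model of acetonitrile at B3LYP-D3(BJ)/def2-SVP, in electronic energy, raises the barrier, counted from the reactant at its lowest located minimum, by 1.2 kcal/mol. The second solvent comes next. Going from the gas phase to a conductor-like polarizable continuum model of toluene at B3LYP-D3(BJ)/def2-SVP, in electronic energy, moves the barrier, counted from the reactant at its lowest located minimum, by 0.1 kcal/mol, which counts as about the same. Going from the gas phase to the SMD (solvation model based on density) continuum model of toluene at B3LYP-D3(BJ)/def2-SVP, in electronic energy, raises the barrier, counted from the reactant at its lowest located minimum, by 1.6 kcal/mol.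

That leaves where the step leads. The path closes with a reaction energy in electronic energy between the minima at the two ends of the path at ωB97M-V/def2-TZVP//B3LYP-D3(BJ)/def2-SVP in the gas phase that comes to 15.2 kcal/mol. The same path shows a reaction energy in electronic energy between the minima at the two ends of the path at B3LYP-D3(BJ)/def2-SVP in the gas phase that comes to 14.6 kcal/mol. The two sides show a reaction energy in electronic energy between the separate, relaxed molecules of the two sides at ωB97M-V/def2-TZVP//B3LYP-D3(BJ)/def2-SVP in the gas phase that comes to 19.2 kcal/mol. The blind forecast of -6.0 kcal/mol for the reaction energy in electronic energy between the separate, relaxed molecules of the two sides at ωB97M-V/def2-TZVP//B3LYP-D3(BJ)/def2-SVP in the gas phase was 25.2 kcal/mol too low.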